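Question: how high is the barrier for the loss of dinitrogen from `[CH:5]1=[C:8](c2ccco2)[CH2:4][N:9]=[N:7][CH2:2]1`, and how much does the number differ between the levels applied to this one saddle point?

Answer: C4-N9 and C2-N7 have to break. Those two bonds are all that ties the two nitrogen atoms to the carbon skeleton. The ring of the reactant holds six atoms, in the sequence C8, C5, C2, N7, N9, C4, and the furan ring stands on C8, outside that ring. With C4-N9 and C2-N7 broken, four carbon atoms remain as an open chain, C4, C8, C5, C2, and its bonds have to be rewritten: C4-C8 rises to a double bond, C5-C2 rises to a double bond, and C8-C5 drops to a single bond. The double bond N7-N9 becomes the triple bond of dinitrogen. The carbon product is the diene `[CH2:2]=[CH:5][C:8](=[CH2:4])c1ccco1`, with the furan ring still on C8. The reaction written with these labels is `c1coc([C:8]2=[CH:5][CH2:2][N:7]=[N:9][CH2:4]2)c1>>c1coc([C:8]([CH:5]=[CH2:2])=[CH2:4])c1.[N:9]#[N:7]`.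

The saddle point and the minima on both sides were optimised at B3LYP-D3(BJ)/def2-SVP, and every other level here is a single point on those structures. How high is the saddle point over the reactant at that level? What reaction energy goes with it? What do the same structures give at the other two levels?

What follows is electronic energy at B3LYP-D3(BJ)/def2-SVP in the gas phase wherever nothing else is named, with each barrier counted from the reactant at its lowest located minimum. The calculation finds a barrier in electronic energy above the reactant at its lowest located minimum at B3LYP-D3(BJ)/def2-SVP in the gas phase that comes to 10.5 kcal/mol. For the whole step to the diene and dinitrogen, it arrives at a reaction energy in electronic energy between the separate, relaxed molecules of the two sides at B3LYP-D3(BJ)/def2-SVP in the gas phase that comes to -28.0 kcal/mol.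

Now to B3LYP/def2-SVP, the next functional on the same basis set. On those structures it yields a barrier in electronic energy above the reactant at its lowest located minimum at B3LYP/def2-SVP//B3LYP-D3(BJ)/def2-SVP in the gas phase that comes to 10.6 kcal/mol. Beside that stands a reaction energy in electronic energy between the separate, relaxed molecules of the two sides at B3LYP/def2-SVP//B3LYP-D3(BJ)/def2-SVP in the gas phase that comes to -31.4 kcal/mol. In electronic energy in the gas phase, the change from B3LYP-D3(BJ)/def2-SVP to B3LYP/def2-SVP//B3LYP-D3(BJ)/def2-SVP moves the barrier, counted from the reactant at its lowest located minimum, by 0.1 kcal/mol, which counts as about the same.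

The basis set comes next, again as a single point on the same structures. Here the saddle point stands at a barrier in electronic energy above the reactant at its lowest located minimum at B3LYP-D3(BJ)/def2-TZVP//B3LYP-D3(BJ)/def2-SVP in the gas phase that comes to 8.9 kcal/mol. The step as a whole comes out with a reaction energy in electronic energy between the separate, relaxed molecules of the two sides at B3LYP-D3(BJ)/def2-TZVP//B3LYP-D3(BJ)/def2-SVP in the gas phase that comes to -34.0 kcal/mol. In electronic energy in the gas phase, the change from B3LYP-D3(BJ)/def2-SVP to B3LYP-D3(BJ)/def2-TZVP//B3LYP-D3(BJ)/def2-SVP lowers the barrier, counted from the reactant at its lowest located minimum, by 1.6 kcal/mol.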